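The step as drawn: `CC(=O)[N-:6][N+:5](C)=[CH2:7].C/[CH:8]=[CH:1]/C=O>>CC(=O)[N:6]1[N:5](C)[CH2:7][C@@H:1](C=O)[C@@H:8]1C`.

The step drawn here, read from left to right, is a 1,3-dipolar cycloaddition of an azomethine imine to an alkene.

What sits at the reacting atoms of the azomethine imine `[CH2:7]=[N+:5](C)[N-:6]C(C)=O`? C7 is a methylene end, doubly bonded to N5, which carries a methyl group and the formal positive charge. N6, bonded to N5, carries an acetyl group and the formal negative charge.

What sits at the reacting atoms of the alkene `C/[CH:8]=[CH:1]/C=O`? C1 bears a formyl group and one hydrogen, C8 bears a methyl group and one hydrogen, and the formyl and methyl groups stand trans across the C1-C8 double bond.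

Which bonds change? C7-C1 forms and N6-C8 forms. C7-N5 drops to a single bond, and C1-C8 drops to a single bond.

What does the product `CC(=O)[N:6]1[C@@H:8](C)[C@H:1](C=O)[CH2:7][N:5]1C` contain? It contains a five-membered ring of N6, N5, C7, C1 and C8. Neither nitrogen carries a formal charge in it, and C1 and C8 are neighbouring stereocentres.

Barriers are told in electronic energy, at B3LYP-D3(BJ)/def2-SVP; as its zero a barrier has the separated molecules; every structure stays as optimised in the gas phase; a solvent model changes the energy alone.

This step has a barrier of 4.4 kcal/mol in the gas phase and one of 5.1 kcal/mol in a conductor-like polarizable continuum model of toluene: the change of medium shifts the barrier by +0.7 kcal/mol.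

Taking the 222 counted steps of the class together, a median shift of +1.6 kcal/mol is found, and a span of +0.8 kcal/mol to +2.6 kcal/mol for eight of ten; this step is one of the counted; it lies below that span.

For a further step that belongs to this class, add 1.6 kcal/mol to the value in the gas phase, and the result estimates that step's barrier in the conductor-like model of toluene; that estimate has a margin of 1.0 kcal/mol, the span's greatest distance from the median; that margin is on the change of medium alone; at 1.0 kcal/mol the margin is over half of the median's 1.6 kcal/mol: the rule says which way the barrier shifts rather than how far.

Taking this step as the case, 4.4 kcal/mol plus 1.6 kcal/mol is 6.0 kcal/mol; the calculation in the conductor-like model of toluene gives 5.1 kcal/mol, and that leaves 0.9 kcal/mol, inside the margin; with nothing added the gap would be 0.7 kcal/mol: on this step the rule does worse than leaving the barrier as it is; a step past the span's end nearer the median may still be inside the margin, which goes by the longer side. The path computed for this step runs through the exo saddle point.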